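`C=C/[CH:3]=[N+:9](/C)[O-:2].c1coc([C:6]#[N:1])n1>>C=C[C@@H:3]1[N:9](C)[O:2][C:6](c2ncco2)=[N:1]1`

`C=C/[CH:3]=[N+:9](/C)[O-:2].CCC[C:6]#[N:1]>>C=C[C@@H:3]1[N:9](C)[O:2][C:6](CCC)=[N:1]1`

The pair shown is made of two reactions of a single class: each time, from left to right as drawn, a 1,3-dipolar cycloaddition of a nitrone to a cyano group.

The single change between the two structures is the group on C6: an oxazol-2-yl group in the oxazol-2-yl member, a propyl group in the propyl member. On the left-hand side of each reaction stand two separate molecules. One is the nitrone, identical in both members, in which C3 is double-bonded to N9, and N9, with a formal positive charge, carries O2, with a formal negative charge. The other is the nitrile, in which C6 is triple-bonded to N1 and bears the varied group. On the right-hand side stands one molecule, with a five-membered ring running from C3 through N9, O2, C6 and N1 back to C3. The new bonds, the same two in both members, are C3-N1 and O2-C6. C3-N9 is double on the left-hand side and single on the right-hand side; N1-C6 is triple on the left-hand side and double on the right-hand side. The formal charges on N9 and O2 are gone from the right-hand side. On both sides the varied group stands directly on C6, an atom whose bonds change: on the left-hand side as the substituent of the cyano group, on the right-hand side on the ring carbon between O2 and N1.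

The same structures, those optimised in the gas phase, are used in both media; both reaction energies are defined alike: the difference between the separate, relaxed molecules of the two sides, with the left-hand side subtracted; the four reaction energies are electronic energies, computed at B3LYP-D3(BJ)/def2-SVP; two reaction energies within 1.0 kcal/mol of each other are too close to call; otherwise the more negative one is named as the lower. The reaction energies in the gas phase are -21.0 kcal/mol (the oxazol-2-yl member) and -19.7 kcal/mol (the propyl member): a difference of 1.3 kcal/mol, and the oxazol-2-yl member lies lower. In a conductor-like polarizable continuum model of acetonitrile the oxazol-2-yl member shows a reaction energy of -17.3 kcal/mol, the propyl member one of -12.7 kcal/mol; the oxazol-2-yl member's reaction energy is the lower of the two, by 4.6 kcal/mol. The propyl member's reaction energy less the oxazol-2-yl member's equals the energy of an exchange on paper, in which the propyl member's reaction runs forwards and the oxazol-2-yl member's backwards. Between the gas phase and the conductor-like model of acetonitrile the shifts in reaction energy are +3.7 kcal/mol for the oxazol-2-yl member, +7.0 kcal/mol for the propyl member; that takes the difference from +1.3 kcal/mol to +4.6 kcal/mol: a change of 3.3 kcal/mol. From 43 reactions of this class 48 pairs were formed and counted: a reaction energy shifts by 5.1 kcal/mol in the median, a difference by 0.7 kcal/mol (sizes only); eight in ten differences change by 2.6 kcal/mol at most; a lower member is named in the gas phase in 27 pairs; in the conductor-like model of acetonitrile that member stays lower in 25, gives way in 2, and the call is too close in none; this pair was itself counted for the class. For one more pair from the class, estimate the difference in the conductor-like model of acetonitrile by the one in the gas phase; eight times out of ten the two lie within 2.6 kcal/mol; in 25 of the 27 ranked pairs the lower member stays the same; for a single reaction energy the median shift is 5.1 kcal/mol: at least twice a difference's 0.7 kcal/mol; the accuracy of the continuum model is not what these counts test. For this pair the rule is off by 3.3 kcal/mol, a miss outside the 2.6 kcal/mol that covers eight pairs in ten; and the oxazol-2-yl member keeps the lower reaction energy from the gas phase to the conductor-like model of acetonitrile.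

How often such an estimate holds was counted on some computed cases of the class; for further cases it may hold less often.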